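`F[C:7]1=[CH:8][CH:9]=[CH:1][C@H:4]1[SiH3:5]>>F[C:7]1([SiH3:5])[CH:8]=[CH:9][CH:1]=[CH:4]1`

`c1coc([C:7]2=[CH:8][CH:9]=[CH:1][C@H:4]2[SiH3:5])c1>>c1coc([C:7]2([SiH3:5])[CH:4]=[CH:1][CH:9]=[CH:8]2)c1`

The two reactions drawn here belong to one class: read from left to right, each is a [1,5]-sigmatropic shift of a silyl group around a cyclopentadiene ring.

Both reactions start from the same kind of molecule: a cyclopentadiene ring of five carbons that carries a silyl group. The ring runs C4, C1, C9, C8, C7 and back to C4. C4 is the ring carbon with four single bonds, bearing a hydrogen and the silyl group through Si5, and C7-C8 and C9-C1 are drawn as the ring's double bonds. The bond work is the same in both: Si5-C4 breaks and Si5-C7 forms, so the silyl group passes to the neighbouring ring carbon. In the ring, C7-C8 and C9-C1 each drop to a single bond, and C4-C1 and C8-C9 each rise to a double bond.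

The one group that is changed stands on C7. The fluoro member has a fluorine atom there; the 2-furyl member has a furan ring, joined through the carbon next to its oxygen. That puts the changed group directly on the atom that gains the bond to silicon, and next to C4. Each product is again a cyclopentadiene, now with C7 as the ring carbon with four single bonds, bearing the silyl group and the changed group, while C4 keeps its hydrogen.

Electronic energy and the level B3LYP-D3(BJ)/def2-SVP apply to every barrier here; no structure is optimised anew in the solvent model: the geometries are the gas-phase ones; no lower barrier is named where the two lie within 1.0 kcal/mol; a barrier means, for both members, the height above the reactant at its lowest located minimum.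

In the gas phase one finds a barrier of 19.8 kcal/mol for the fluoro member and of 18.2 kcal/mol for the 2-furyl member; between the two lies a gap of 1.6 kcal/mol, the 2-furyl member being the lower.

The barriers in a conductor-like polarizable continuum model of acetonitrile are 19.8 kcal/mol for the fluoro member and 18.5 kcal/mol for the 2-furyl member; between the two lies a gap of 1.3 kcal/mol, the 2-furyl member being the lower.

With the change of medium the fluoro member's barrier moves by 0.0 kcal/mol and the 2-furyl member's by +0.3 kcal/mol; with its sign, as the 2-furyl member's barrier less the fluoro member's, the gap reads -1.6 kcal/mol and then -1.3 kcal/mol: a move of 0.3 kcal/mol.

Over 132 counted pairs, made of 107 reactions of this class, a barrier's move has a median size of 0.1 kcal/mol, a gap's move one of 0.2 kcal/mol, and eight of ten gaps move by no more than 0.5 kcal/mol; the order that is called in the gas phase, in 98 pairs, stands in the conductor-like model of acetonitrile in 95, is turned round in none and is too close to call in 3; this pair is one of those counted.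

As for a further pair of this class, take the gap in the gas phase as the estimate of the gap in the conductor-like model of acetonitrile, usually to within 0.5 kcal/mol; a single barrier moves no further here than a gap: 0.1 kcal/mol in the median against 0.2 kcal/mol; what is counted is what the change of medium does to a pair's gap, not the error of the continuum model.

Here the gap moves by 0.3 kcal/mol, which is within the allowance of 0.5 kcal/mol; and the order stands: the lower barrier is the 2-furyl member's in the gas phase and in the conductor-like model of acetonitrile.

How often such an estimate holds was counted on some computed cases of the class; for further cases it may hold less often.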